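`C=[C:1](/[N:3]=[CH:2]/N)[O:4]O`

Two carbons flank N3 in the step `C=[C:1](/[N:3]=[CH:2]/N)[O:4]O>>C=[C:1]=[N:3][C@H:2](N)[O:4]O`: C1, which carries a methylene end and the hydroperoxy group through O4, and C2, which carries one hydrogen and an amino group. In this step, as in every member of its class, a carbon-oxygen bond forms, a carbon-oxygen bond breaks, a carbon-nitrogen single bond becomes a double bond and a carbon-nitrogen double bond becomes a single bond; the members are steps that start from one molecule, all from a public data set and recomputed here. Of a structure only the changing bonds, and which of them have an atom in common, decide on membership; 9 non-hydrogen atoms is the largest member's size.

What kind of molecule starts the step? It is an open chain with no ring and no formal charge. C1 is a vinyl carbon, doubly bonded to its methylene end and singly bonded to N3 and O4, and N3 is doubly bonded to C2.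

Which atoms exchange partners? The bond C1-O4 breaks and the new bond C2-O4 forms, and O4 is the atom these two bonds share. N3 is the shared atom of the other pair: C2-N3 drops to a single bond and C1-N3 rises to a double bond.

What shape do the reacting atoms take at the saddle point? There, C1, N3, C2 and O4 form a ring of four atoms.

What is new in the product? The molecule `C=[C:1]=[N:3][C@H:2](N)[O:4]O` is a ketenimine. C1 now bears two double bonds, one to its methylene carbon and one to N3. C2 now bears four different groups, the hydroperoxy group among them, and is drawn as a stereocentre of one configuration.

In this class one molecule passes through the saddle point; its barriers here are measured from the minimum at the reactant end of the path, at B3LYP-D3(BJ)/def2-SVP, on that level's own geometries and harmonic frequencies, the gas ideal at 1 atm, 298.15 K. From electronic to Gibbs free energy a barrier adds three changes: zero-point energy, thermal enthalpy, and entropy times minus the temperature. For this step the calculation gives 51.2 kcal/mol in electronic energy and 50.6 kcal/mol in free energy: its correction is -0.6 kcal/mol. The class is counted over 66 steps: their median correction is -1.5 kcal/mol, and four in five of them fall between -2.9 kcal/mol and -0.5 kcal/mol; the step told here lies inside that range. An estimate for a further step of the class: its electronic barrier with 1.5 kcal/mol taken off, give or take 1.4 kcal/mol; at least four counted steps in five bear that out. 51.2 kcal/mol less 1.5 kcal/mol leaves 49.7 kcal/mol; computed: 50.6 kcal/mol; the gap, 0.9 kcal/mol, lies inside the margin.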